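What the forecaster could see was the structures, the list of bonds that change and the setting of the calculation; what it could not see was any number from that calculation.

The step on the table is `CCOC(=O)C[N:3](C)C.N#C[CH2:9][Br:7]>>CCOC(=O)C[N+:3](C)(C)[CH2:9]C#N.[Br-:7]`. N3 is the nitrogen of a tertiary amine: it carries two methyl groups and a methylene arm that leads to an ethyl ester group. C9 is a methylene carbon between a cyano group and Br7. Two bonds change: N3-C9 forms and C9-Br7 breaks. In the drawn product N3 carries four carbon substituents and a formal positive charge, and Br7 stands alone as bromide.

The step drawn here, read from left to right, is a Menshutkin reaction (an amine with an alkyl halide).

Partner A is `CCOC(=O)C[N:3](C)C`, which bears N3, and partner B is `N#C[CH2:9][Br:7]`, which bears Br7 and C9.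

How high should the barrier be? The forecaster reasoned that the ester group, one carbon removed from N3, would lower the nucleophilicity of that nitrogen somewhat. It expected this effect to stay modest, with no conjugation to the lone pair. The forecaster argued that the cyano group beside C9 and a good leaving group would make an activated electrophile. It expected a barrier well below that of an unactivated alkylation, and the cost of bringing two molecules together should add to that barrier.

What should the saddle point look like? The forecaster expected a roughly synchronous substitution at a primary carbon. C9-Br7 should be stretched by a moderate amount, and N3-C9 should still be long, well beyond the final single bond. The forecaster reasoned that a favourable product ion pair and an activated electrophile should place the transition state near the midpoint, so it concluded that the transition state would be central.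

Now to the calculation, and to the shape of the path. The path has a single stage.

How high is the climb along that path? What follows is free energy (harmonic, 1 atm) at PBE0-D3(BJ)/def2-TZVP on geometries from B3LYP-D3(BJ)/ma-def2-SVP (with p functions on hydrogen) in a conductor-like polarizable continuum model of acetonitrile wherever nothing else is named, with each barrier counted from the separated molecules; the geometries were optimised in that medium too. The calculation gives a 4.3 kcal/mol barrier in electronic energy above the separated molecules at B3LYP-D3(BJ)/ma-def2-SVP (with p functions on hydrogen) in a conductor-like polarizable continuum model of acetonitrile.

What is that climb made of? The electronic distortion energy of partner A at B3LYP-D3(BJ)/ma-def2-SVP (with p functions on hydrogen) in a conductor-like polarizable continuum model of acetonitrile, 0.9 kcal/mol, is smaller than that of partner B, 21.1 kcal/mol. Against that stands an electronic interaction energy of -17.7 kcal/mol between the two distorted partners at the transition state at B3LYP-D3(BJ)/ma-def2-SVP (with p functions on hydrogen) in a conductor-like polarizable continuum model of acetonitrile.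

And the height in free energy? The step costs a 21.8 kcal/mol barrier in free energy (harmonic, 1 atm) above the separated molecules at PBE0-D3(BJ)/def2-TZVP//B3LYP-D3(BJ)/ma-def2-SVP (with p functions on hydrogen) in a conductor-like polarizable continuum model of acetonitrile. The blind forecast of 18.0 kcal/mol for the barrier in free energy (harmonic, 1 atm) above the separated molecules at PBE0-D3(BJ)/def2-TZVP//B3LYP-D3(BJ)/ma-def2-SVP (with p functions on hydrogen) in a conductor-like polarizable continuum model of acetonitrile lies 3.8 kcal/mol under the calculated value.

What separates the two sides of the step? Between them the calculation has a -6.6 kcal/mol reaction energy in free energy (harmonic, 1 atm) between the separate, relaxed molecules of the two sides at PBE0-D3(BJ)/def2-TZVP//B3LYP-D3(BJ)/ma-def2-SVP (with p functions on hydrogen) in a conductor-like polarizable continuum model of acetonitrile.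

How long is the forming bond? The optimised structures have N3-C9 at 1.51 Å at the product end of the path and N3-C9 at 2.22 Å at the transition state. The forecast of 2.15 Å for N3-C9 is 0.07 Å shorter than the calculated value and counts as a hit.

How long is the breaking bond? The computed path has C9-Br7 at 1.99 Å at the reactant end of the path and C9-Br7 at 2.43 Å at the transition state. The forecast of 2.45 Å for C9-Br7 is 0.02 Å longer than the calculated value and counts as a hit.

How do the three reacting atoms line up? The saddle point has an angle N3-C9-Br7 of 171° at the transition state.

Where does the charge sit on these atoms? The bond orders are of Wiberg's kind, in the IAO basis and the charges are IAO charges, at B3LYP-D3(BJ)/ma-def2-SVP (with p functions on hydrogen). N3 comes with a charge of -0.23 e on N3 at the reactant end of the path and a charge of -0.11 e on N3 at the transition state. C9 comes with a charge of -0.29 e on C9 at the reactant end of the path and a charge of -0.18 e on C9 at the transition state. Br7 comes with a charge of -0.06 e on Br7 at the reactant end of the path and a charge of -0.50 e on Br7 at the transition state.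

The last question is how far the two bonds have come. The saddle point carries an N3-C9 bond order of 0.32 and a C9-Br7 bond order of 0.50. N3-C9 has covered 33% of the way to its product bond order, and C9-Br7 has covered 48% of the way to its product bond order. The two forming and breaking bonds have made 40% of their change in bond order on average. The blind forecast that the transition state would be central holds: the saddle point is central.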